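`Fc1cccc(CC[S@@H+:3][SiH2-:2])c1>>Fc1cccc(CC[S:3][SiH3:2])c1`

`C[Si](C)(C)CCC[S@H+:3][SiH2-:2]>>C[Si](C)(C)CCC[S:3][SiH3:2]`

The pair shown is made of two reactions of a single class: each time, from left to right as drawn, a shift of a hydrogen from sulfur to silicon in the Lewis adduct of a silylene with a single thiol molecule, the second half of the insertion into the S-H bond, computed in the gas phase.

Both members share one reacting core: the atoms Si2, S3 and H3, with S3 attached to a chain of two methylene units. On the left-hand side of each reaction, S3 carries H3, Si2 and the chain and is drawn with a formal positive charge, while Si2 carries two further hydrogens and is drawn with a formal negative charge. The right-hand side of each reaction is neutral: S3 is bonded to the chain and to Si2 alone, and Si2 carries three hydrogens, the former H3 among them. The Si2-H3 bond is new on the right-hand side, and the S3-H3 bond is gone. The one group that is changed stands at the other end of the chain. In the 3-fluorophenyl member it is that fluorinated ring, attached through a ring carbon; in the (trimethylsilyl)methyl member it is a methylene carbon bearing a silicon with three methyl groups. Relative to S3 and Si2, this group stands further off on each side of both reactions: two methylene carbons lie between it and S3.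

A difference of 1.0 kcal/mol or less is too close to call; above that, the lower reaction energy is the more negative or less positive one; what is compared throughout is the electronic reaction energy in the gas phase; the four numbers rest on the structures optimised at B3LYP-D3(BJ)/def2-SVP; either member's reaction energy is a difference between the reactant and the product, each at its lowest located minimum: right-hand side less left-hand side. The reaction energies at B3LYP-D3(BJ)/def2-SVP are -44.2 kcal/mol (the 3-fluorophenyl member) and -43.3 kcal/mol (the (trimethylsilyl)methyl member): too close to call, the difference being 0.9 kcal/mol. At B3LYP-D3(BJ)/def2-TZVP the 3-fluorophenyl member shows a reaction energy of -44.3 kcal/mol, the (trimethylsilyl)methyl member one of -43.2 kcal/mol: a difference of 1.1 kcal/mol, and the 3-fluorophenyl member lies lower. Run the (trimethylsilyl)methyl member's reaction forwards and the 3-fluorophenyl member's backwards, on paper: the energy of that exchange is the (trimethylsilyl)methyl member's reaction energy less the 3-fluorophenyl member's. Between B3LYP-D3(BJ)/def2-SVP and B3LYP-D3(BJ)/def2-TZVP the shifts in reaction energy are -0.1 kcal/mol for the 3-fluorophenyl member, +0.1 kcal/mol for the (trimethylsilyl)methyl member; that takes the difference from +0.9 kcal/mol to +1.1 kcal/mol: a change of 0.2 kcal/mol. From 117 reactions of this class 123 pairs were formed and counted: the median shift of a reaction energy is 0.2 kcal/mol in size, the median change of a difference 0.2 kcal/mol; eight in ten differences change by 0.5 kcal/mol or less; a lower member can be named at B3LYP-D3(BJ)/def2-SVP in 60 pairs: at B3LYP-D3(BJ)/def2-TZVP the same member is lower in 50, the other in none, and the call is too close in 10; the pairs counted for the class include this pair. On a further pair from this class, the difference at B3LYP-D3(BJ)/def2-SVP is kept as the estimate at B3LYP-D3(BJ)/def2-TZVP, with 0.5 kcal/mol either way covering eight cases out of ten; the lower member stays the lower in 50 of 60 pairs that can be ranked; for a single reaction energy the median shift, 0.2 kcal/mol, is not above the 0.2 kcal/mol by which a difference changes; the counts compare one setting with the other and give no verdict on either level. This pair: a change of 0.2 kcal/mol in the difference, within the 0.5 kcal/mol that covers eight pairs in ten; and a ranking is possible at B3LYP-D3(BJ)/def2-TZVP (the 3-fluorophenyl member lower) but not at B3LYP-D3(BJ)/def2-SVP.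

How often such an estimate holds was counted on some computed cases of the class; for further cases it may hold less often.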